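`C[c:7]1[nH][n:9][cH:4][c:1]1N`

One bond has to be made in this step: C7-N9 forms, and as drawn no bond is broken outright. The reactant `C[c:7]1[nH][n:9][cH:4][c:1]1N` is a five-membered ring that holds two adjacent nitrogen atoms. C7 carries the methyl group and is bonded to the nitrogen that bears a hydrogen, N9 is the other ring nitrogen, C4 is the ring carbon with a hydrogen, and C1 carries the amino group. C7 and N9 are both bonded to the same nitrogen atom, so joining them spans the ring across that atom. In the product `C[C:7]12N[N:9]1[CH:4]=[C:1]2N` C7 has four single bonds, N9 has three, and a double bond is drawn for C1-C4. At the saddle point the reacting atoms C7 and N9 form a ring of three atoms with the bridging nitrogen. The saddle point and the minima on both sides of it were optimised at B3LYP-D3(BJ)/def2-SVP, and every other level is a single point on those structures.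

How high is the barrier at the level of the geometries? What do the other levels make of it, and by how much does the number move from one to the next? A convention comes before any number: energies are given in electronic energy at B3LYP-D3(BJ)/def2-SVP in the gas phase, unless something else is named, and a barrier is counted from the minimum at the reactant end of the path. For the closure of C7-N9 the calculation gives a barrier of 109.9 kcal/mol in electronic energy above the minimum at the reactant end of the path at B3LYP-D3(BJ)/def2-SVP in the gas phase. The same functional without its dispersion term is taken next, and there the calculation gives a barrier of 109.6 kcal/mol in electronic energy above the minimum at the reactant end of the path at B3LYP/def2-SVP//B3LYP-D3(BJ)/def2-SVP in the gas phase. The remaining level changes both the functional and the basis set, and the calculation gives a barrier of 104.3 kcal/mol in electronic energy above the minimum at the reactant end of the path at ωB97M-V/def2-TZVP//B3LYP-D3(BJ)/def2-SVP in the gas phase.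

How much energy separates the two ends of the path? At the level of the geometries the calculation gives a reaction energy of 79.1 kcal/mol in electronic energy between the minima at the two ends of the path at B3LYP-D3(BJ)/def2-SVP in the gas phase. With the dispersion term left out it gives a reaction energy of 78.6 kcal/mol in electronic energy between the minima at the two ends of the path at B3LYP/def2-SVP//B3LYP-D3(BJ)/def2-SVP in the gas phase. For the third level it gives a reaction energy of 72.6 kcal/mol in electronic energy between the minima at the two ends of the path at ωB97M-V/def2-TZVP//B3LYP-D3(BJ)/def2-SVP in the gas phase.

The shifts of the barrier against the geometry's own level come in the same order. According to the calculation, going from B3LYP-D3(BJ)/def2-SVP to B3LYP/def2-SVP//B3LYP-D3(BJ)/def2-SVP, in electronic energy in the gas phase, moves the barrier, counted from the minimum at the reactant end of the path, by 0.4 kcal/mol, which counts as about the same. For the other functional the calculation finds that going from B3LYP-D3(BJ)/def2-SVP to ωB97M-V/def2-TZVP//B3LYP-D3(BJ)/def2-SVP, in electronic energy in the gas phase, lowers the barrier, counted from the minimum at the reactant end of the path, by 5.7 kcal/mol.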